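`[H]/[N:7]=[C:3](\[OH:2])[C:8](C)=[C:5]=C`

Two bonds have to be dealt with before anything else can be said: O2-C5 forms and C3-O2 breaks. In the reactant, `[H]/[N:7]=[C:3](\[OH:2])[C:8](C)=[C:5]=C`, the hydroxyl oxygen O2 is attached to C3, the carbon that also carries the doubly bonded N7. C3 is joined to C8, which bears a methyl group, and C8 is doubly bonded to C5, the middle carbon of a cumulated pair of double bonds. In the product, `C=[C:5]([OH:2])[C:8](C)=[C:3]=[NH:7]`, the hydroxyl group stands on C5. The cumulated pair now runs through C3. C8-C5 drops to a single bond, and C3-C8 rises to a double bond. The whole change is `[H]/[N:7]=[C:3](\[OH:2])[C:8](C)=[C:5]=C>>C=[C:5]([OH:2])[C:8](C)=[C:3]=[NH:7]`.

What does the hydroxyl group have to cross? O2, C3, C8 and C5 are the four atoms that make up the ring at the transition state, and N7 is attached to it from outside.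

That much can be read from the drawings. A sceptic wants to know what the drawings leave open. How long are the two bonds to O2 where the bond changes set in, and what is the energy there? Where on the path does the transition state lie? How high is the barrier, and does a second method give another figure? Is there any stop on the way?

Two conventions have to be fixed so that the figures can be read. On energies: unless something else is named, an energy here is an electronic energy at B3LYP-D3(BJ)/def2-SVP in the gas phase, and a barrier is counted from the minimum at the reactant end of the path. On bonds: by bond order is meant the Wiberg bond order in the IAO basis.

Now to the reactant end of the path, where the things to look at are the distance from O2 to C5 and the bond that still holds O2 on C3. In the calculation, 1% into the stretch of the path in which the bonds change, the electronic energy at B3LYP-D3(BJ)/def2-SVP in the gas phase stands at 19.3 kcal/mol above the minimum at the reactant end of the path; O2-C5 is 2.24 Å long (bond order 0.03), C3-O2 is 1.39 Å long (0.98).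

The next thing to know is the place of the top of the path. As computed, the transition state lies at 42% of the stretch of the path in which the bonds change. What matters at that place is how O2 is held between its two carbon neighbours, C3 and C5. There, 42% into the stretch of the path in which the bonds change, the electronic energy at B3LYP-D3(BJ)/def2-SVP in the gas phase stands at 51.9 kcal/mol above the minimum at the reactant end of the path; O2-C5 is 1.74 Å long (bond order 0.55), C3-O2 is 1.58 Å long (0.69). How is this saddle point to be classed? Judged by how far the bond changes have come, the transition state is central.

Does each bond have a midpoint that can be located? For the new bond, O2-C5 reaches half of its change at 41% of the stretch of the path in which the bonds change. For the old one, C3-O2 reaches half of its change at 53% of that stretch.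

Is there a resting place for O2 between the two carbons? On that, the path runs in one stage.

What remains is the height. The optimised path has a barrier in electronic energy above the minimum at the reactant end of the path at B3LYP-D3(BJ)/def2-SVP in the gas phase that comes to 51.9 kcal/mol. A second method on the same geometries yields a barrier in electronic energy above the minimum at the reactant end of the path at ωB97M-V/def2-TZVP//B3LYP-D3(BJ)/def2-SVP in the gas phase that comes to 53.2 kcal/mol.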